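Question: what does the choice of level of theory do to the barrier and the reaction energy of this one step?

In the reactant `CNC(=O)[C@H:4]([CH:9]=[CH2:3])[O:7][C:1](OC)=[CH2:8]`, C4 carries the amide group, O7 and the alkene carbon C9, whose methylene end is C3. On the other side of O7 stands C1, which carries the methoxy group and the methylene end C8. The step as drawn is `CNC(=O)[C@H:4]([CH:9]=[CH2:3])[O:7][C:1](OC)=[CH2:8]>>CNC(=O)/[CH:4]=[CH:9]\[CH2:3][CH2:8][C:1](OC)=[O:7]`.

As drawn, from left to right, this step is a Claisen-type [3,3]-sigmatropic rearrangement of an allyl vinyl or allyl aryl ether, sulfide or amine.

Reading the two sides, C8-C3 forms and O7-C4 breaks. C1-O7 rises to a double bond, and C4-C9 rises to a double bond. C8-C1 drops to a single bond, and C9-C3 drops to a single bond. The product has an ester group at C1, and the amide group stands on C4 of the double bond C4-C9.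

The saddle point and the minima on both sides were optimised at B3LYP-D3(BJ)/def2-SVP in the gas phase. At the saddle point the reacting atoms form a ring of six atoms, in a chair. Every other level is a single point on those geometries. Two questions are open. What does each of those levels do to the barrier, and how high is the barrier at each?

Unless something else is named, barriers are counted from the reactant at its lowest located minimum and given in electronic energy, in the gas phase, at B3LYP-D3(BJ)/def2-SVP.

Take the shifts in turn, with one functional on two basis sets and then another functional. For the first of these single points, in electronic energy in the gas phase, the change from B3LYP-D3(BJ)/def2-SVP to ωB97X-D/def2-SVP//B3LYP-D3(BJ)/def2-SVP raises the barrier, counted from the reactant at its lowest located minimum, by 7.2 kcal/mol. For the same functional on another basis set, in electronic energy in the gas phase, the change from B3LYP-D3(BJ)/def2-SVP to ωB97X-D/6-311+G(d,p)//B3LYP-D3(BJ)/def2-SVP raises the barrier, counted from the reactant at its lowest located minimum, by 5.8 kcal/mol. The third single point uses another functional and another basis set, and in electronic energy in the gas phase, the change from B3LYP-D3(BJ)/def2-SVP to M06-2X/6-31G(d)//B3LYP-D3(BJ)/def2-SVP raises the barrier, counted from the reactant at its lowest located minimum, by 6.1 kcal/mol.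

Now the barriers themselves, in that order. The geometry's own level is the starting point, and the step there has a barrier of 20.3 kcal/mol at B3LYP-D3(BJ)/def2-SVP in the gas phase, in electronic energy, above the reactant at its lowest located minimum. The first single point gives the step a barrier of 27.5 kcal/mol at ωB97X-D/def2-SVP//B3LYP-D3(BJ)/def2-SVP in the gas phase, in electronic energy, above the reactant at its lowest located minimum. The second assigns it a barrier of 26.1 kcal/mol at ωB97X-D/6-311+G(d,p)//B3LYP-D3(BJ)/def2-SVP in the gas phase, in electronic energy, above the reactant at its lowest located minimum. The third assigns it a barrier of 26.4 kcal/mol at M06-2X/6-31G(d)//B3LYP-D3(BJ)/def2-SVP in the gas phase, in electronic energy, above the reactant at its lowest located minimum.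

What energy separates the reactant from the product? The optimised structures have a -38.7 kcal/mol reaction energy at B3LYP-D3(BJ)/def2-SVP in the gas phase, in electronic energy, between the reactant and the product, each at its lowest located minimum. The first single point gives the step a -40.5 kcal/mol reaction energy at ωB97X-D/def2-SVP//B3LYP-D3(BJ)/def2-SVP in the gas phase, in electronic energy, between the reactant and the product, each at its lowest located minimum. The second assigns it a -40.9 kcal/mol reaction energy at ωB97X-D/6-311+G(d,p)//B3LYP-D3(BJ)/def2-SVP in the gas phase, in electronic energy, between the reactant and the product, each at its lowest located minimum. The third assigns it a -37.4 kcal/mol reaction energy at M06-2X/6-31G(d)//B3LYP-D3(BJ)/def2-SVP in the gas phase, in electronic energy, between the reactant and the product, each at its lowest located minimum.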